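`C=[C:2]([C:6](C)=O)/[C:3](C)=[N:1]/N`

The question is which bonds change in the step drawn here and what stands at its reacting atoms. In the reactant, C2 bears a methylene end through a double bond, the acetyl carbon C6 through a single bond, and C3; C3 bears a methyl group and a double bond to N1; N1 bears an amino group. The step as drawn is `C=[C:2]([C:6](C)=O)/[C:3](C)=[N:1]/N>>C=[C:2]=[C:3](C)[N:1](N)[C:6](C)=O`. Steps of two public data sets, computed anew, with the same pattern of forming, breaking and order-changing bonds between the same elements make up its class.

The reactant `C=[C:2]([C:6](C)=O)/[C:3](C)=[N:1]/N` is a hydrazone. C6 is a ketone carbon: it bears the carbonyl oxygen and a methyl group, and its remaining bond goes to C2. N1 has two neighbours, C3 and the amino nitrogen, and has no bond to C6. C2 and N1 are both joined to C3, so C6 and N1 stand at the two ends of a chain of four atoms: C6, C2, C3, N1. The acetyl group changes its place along this chain, from carbon to nitrogen. C6-N1 forms as a new bond, and C6-C2 breaks. C3-C2 rises to a double bond, and C3-N1 drops to a single bond. The double bond from C2 to the methylene end, the carbonyl group, both methyl groups and the amino group stand unchanged on both sides of the arrow. Neither drawn molecule holds a ring. At the saddle point the reacting atoms C2, C3, N1 and C6 form a ring of four atoms. The product `C=[C:2]=[C:3](C)[N:1](N)[C:6](C)=O` is an allene with an acylated nitrogen: C2 now bears two double bonds, one to the methylene end and one to C3, and N1 bears the amino group, C3 and the acetyl carbon C6.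

Geometries from B3LYP-D3(BJ)/def2-SVP; on them electronic energies in the gas phase, barriers from the minimum at the reactant end of the path. At B3LYP/def2-SVP this step's barrier is 49.7 kcal/mol, at B3LYP-D3(BJ)/def2-SVP 50.2 kcal/mol: a move by +0.5 kcal/mol. Among the 282 steps of its class computed alike the median move is -0.1 kcal/mol; between -0.8 kcal/mol and +0.5 kcal/mol lie eight of ten: this step lies at the upper edge of that span. The class's median move, -0.1 kcal/mol, is small: what counts on a next step of this class computed alike is the allowance: the barrier at B3LYP/def2-SVP with the median added came within 0.7 kcal/mol of the barrier at B3LYP-D3(BJ)/def2-SVP in eight of ten or more of these steps. On this step itself 49.7 kcal/mol with the median added gives 49.6 kcal/mol, 0.6 kcal/mol from the 50.2 kcal/mol at B3LYP-D3(BJ)/def2-SVP: within that allowance; without the median added the miss is 0.5 kcal/mol; this step is itself among the 282 steps counted.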